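`CC(C)(C)[C@@H:5]1[CH:1]=[CH:9][CH2:3][S:6]1(=O)=O>>CC(C)(C)/[CH:5]=[CH:1]/[CH:9]=[CH2:3].O=[S:6]=O`

`N#Cc1cccc([C@@H:5]2[CH:1]=[CH:9][CH2:3][S:6]2(=O)=O)c1>>N#Cc1cccc(/[CH:5]=[CH:1]/[CH:9]=[CH2:3])c1.O=[S:6]=O`

Taken from left to right as drawn, the one reaction is a cheletropic loss of sulfur dioxide from a 3-sulfolene to a diene and so is the other.

The one change between the two structures is the group on C5: the tert-butyl member carries a tert-butyl group there, the 3-cyanophenyl member a 3-cyanophenyl group. On the left-hand side of each reaction stands a single molecule, a five-membered ring of C5, C1, C9, C3 and S6, with two oxygens on the sulfur and a double bond in the ring between C1 and C9. On the right-hand side of each stand two molecules: an open-chain diene, and sulfur dioxide, which holds S6 and its two oxygens. In both members C5-S6 breaks and C3-S6 breaks, so the ring is gone. C5-C1 rises to a double bond, C9-C3 rises to a double bond, and C1-C9 drops to a single bond. The changed group sits directly on C5, an atom whose bonds change, on both sides of the arrow. On the left, C5 bears it next to S6 in the ring; on the right, C5 bears it at the end of the diene opposite the methylene end, C3. In the 3-cyanophenyl member a ring carbon is joined to C5, and the cyano group sits on the same ring, with one ring carbon lying between the carbon that bears it and the carbon joined to C5.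

The same structures, those optimised at B3LYP-D3(BJ)/def2-SVP, are used at both levels; the four reaction energies are electronic energies, computed for the gas phase; both reaction energies are defined alike: the difference between the separate, relaxed molecules of the two sides, with the left-hand side subtracted; lower means further towards the negative; at 1.0 kcal/mol or less apart, two reaction energies are too close to call.

The reaction energies at B3LYP/def2-SVP are -1.7 kcal/mol (the tert-butyl member) and -6.2 kcal/mol (the 3-cyanophenyl member); the 3-cyanophenyl member's reaction energy is the lower of the two, by 4.5 kcal/mol.

For the reaction energy at B3LYP-D3(BJ)/def2-SVP the calculation returns 8.7 kcal/mol for the tert-butyl member and 3.3 kcal/mol for the 3-cyanophenyl member, so that the 3-cyanophenyl member lies 5.4 kcal/mol lower.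

The difference, the 3-cyanophenyl member's reaction energy less the tert-butyl member's, is what a formal exchange would cost or give: the 3-cyanophenyl member's reaction forwards together with the tert-butyl member's backwards.

The tert-butyl member's reaction energy shifts by +10.4 kcal/mol between B3LYP/def2-SVP and B3LYP-D3(BJ)/def2-SVP; the 3-cyanophenyl member's shifts by +9.5 kcal/mol; with its sign, the difference is -4.5 kcal/mol before and -5.4 kcal/mol after the change, 0.9 kcal/mol apart.

For this class the count runs over 397 pairs, which draw on 293 reactions: one reaction energy shifts by 7.8 kcal/mol and a pair's difference by 0.3 kcal/mol (median sizes); in eight pairs out of ten the difference changes by 0.9 kcal/mol at most; a lower member can be named at B3LYP/def2-SVP in 300 pairs: at B3LYP-D3(BJ)/def2-SVP the same member is lower in 284, the other in none, and the call is too close in 16; that count includes this pair.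

For one more pair from the class, take the difference at B3LYP-D3(BJ)/def2-SVP to be its value at B3LYP/def2-SVP: within 0.9 kcal/mol of that value eight times out of ten; of the 300 ranked pairs the ranking survives in 284; for a single reaction energy the median shift is 7.8 kcal/mol, two times the difference's 0.3 kcal/mol or more; the accuracy of either level is not what these counts test.

Held against that rule, this pair's difference changes by 0.9 kcal/mol, within the rule's 0.9 kcal/mol; and the 3-cyanophenyl member keeps the lower reaction energy from B3LYP/def2-SVP to B3LYP-D3(BJ)/def2-SVP.

How often such an estimate holds was counted on some computed cases of the class; for further cases it may hold less often.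

The reaction energies are better taken from ωB97M-V/def2-TZVP, which on the same geometries gives +16.0 kcal/mol for the tert-butyl member and +13.3 kcal/mol for the 3-cyanophenyl member.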